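Let us begin with what the two paths share. Both start from the same two molecules, `O=[C:9]=[C:5](F)F` and `CC[C:8]#[C:2]F`. Look at the ketene-like partner on the left of that pair: C9 is the carbonyl carbon, double-bonded to its oxygen and to C5, and C5 carries two fluorines. Now look at the other molecule: C8 and C2 are joined by a triple bond, the ethyl group sits on C8 and a single fluorine sits on C2.

What has to happen to them? Whichever way they meet, two new bonds form and a ring closes. C5-C9 drops to a single bond, and C8-C2 drops to a double bond. Each product has a four-membered ring, and no atom is lost on the way.

So where is the fork? It lies in which carbon of the triple bond goes to which carbon of the other molecule. On the heavier-group carbon to carbonyl carbon path, `O=[C:9]=[C:5](F)F.CC[C:8]#[C:2]F>>CC[C:8]1=[C:2](F)[C:5](F)(F)[C:9]1=O`, C5-C2 forms and C9-C8 forms. On the lighter-group carbon to carbonyl carbon path, `O=[C:9]=[C:5](F)F.CC[C:8]#[C:2]F>>CC[C:8]1=[C:2](F)[C:9](=O)[C:5]1(F)F`, C5-C8 forms and C9-C2 forms. You can see the difference in the products: the carbonyl carbon C9 stands next to the ethyl-bearing C8 in `CC[C:8]1=[C:2](F)[C:5](F)(F)[C:9]1=O`, and next to the fluorine-bearing C2 in `CCC1=C(F)C(=O)C1(F)F`.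

That leaves you with some open questions. How far has each new bond come at each transition state? How high is each barrier, and which one is the lower? Do the two transition states differ in the way their bonds grow?

You need a scale for the progress of a bond, and here it is: bond orders are Wiberg bond orders in the IAO basis, at B3LYP-D3(BJ)/def2-SVP. Take the path that joins C8 to the carbonyl carbon. C9-C8 has made 38% of its change in bond order at the transition state of the heavier-group carbon to carbonyl carbon path, and C5-C2 has made 8% of its change in bond order. Now turn to the path that joins C2 to the carbonyl carbon. C9-C2 has made 28% of its change in bond order at the transition state of the lighter-group carbon to carbonyl carbon path, and C5-C8 has made 6% of its change in bond order.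

How high are the barriers, then? Fix the convention for the energies here: energies are given in electronic energy at ωB97M-V/def2-TZVP//B3LYP-D3(BJ)/def2-SVP in the gas phase and a barrier is counted from the separated molecules, unless something else is named. Put the two paths side by side, and from the lighter-group carbon to carbonyl carbon path to the heavier-group carbon to carbonyl carbon path the barrier in electronic energy above the separated molecules at ωB97M-V/def2-TZVP//B3LYP-D3(BJ)/def2-SVP in the gas phase goes up by 2.0 kcal/mol, from 6.4 kcal/mol to 8.4 kcal/mol. Here is the verdict of the calculation: the lighter-group carbon to carbonyl carbon path is favoured over the heavier-group carbon to carbonyl carbon path, of the paths computed.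

What sets the two transition states apart? Begin with the progress of the forming bonds, taken as a mean for each path: the mean share of their change in bond order that the two forming bonds have made at the transition state of the lighter-group carbon to carbonyl carbon path, 17%, is smaller than that at the transition state of the heavier-group carbon to carbonyl carbon path, 23%. And how evenly do the two bonds share the change? The synchronicity at the transition state of the lighter-group carbon to carbonyl carbon path, 0.35, and that at the transition state of the heavier-group carbon to carbonyl carbon path, 0.36, are about the same.

Inside each transition state, which new bond has come further? At the transition state of the heavier-group carbon to carbonyl carbon path, C9-C8 is further along than C5-C2, and at the transition state of the lighter-group carbon to carbonyl carbon path, C5-C8 is less advanced than C9-C2. Where on the way from molecules to ring do these structures lie? The transition state is early in both paths.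

And the two products, how do they compare? The reaction energy in electronic energy between the separate, relaxed molecules of the two sides at ωB97M-V/def2-TZVP//B3LYP-D3(BJ)/def2-SVP in the gas phase on the lighter-group carbon to carbonyl carbon path, -88.9 kcal/mol, and that on the heavier-group carbon to carbonyl carbon path, -88.4 kcal/mol, are about the same.

Finally, how far does the gap between the barriers hang on the method? Set the pair you saw above beside this second pair: the barrier in electronic energy above the separated molecules at B3LYP-D3(BJ)/def2-SVP in the gas phase on the lighter-group carbon to carbonyl carbon path, 2.0 kcal/mol, is lower than that on the heavier-group carbon to carbonyl carbon path, 3.8 kcal/mol.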